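I start with what is drawn. In `Cl[C:4](=[CH2:1])[CH:2]=[O:6]` a chlorine sits on C4, and C4 carries the methylene C1 and the aldehyde carbon C2, which is double-bonded to O6. In `CO[C:5](OC)=[CH2:9]` two methoxy groups sit on C5, and C9 is a bare methylene. The product is `CO[C:5]1(OC)[O:6][CH:2]=[C:4](Cl)[CH2:1][CH2:9]1`, a six-membered ring. C1-C9 forms. O6-C5 forms. C4-C2 rises to a double bond, while C1-C4, C2-O6 and C5-C9 drop to single bonds.

Now the outlook from the structures alone. The forecaster reasoned that the two methoxy groups push electron density onto C9. The forecaster judged C1 to be the electrophilic end, with the aldehyde and the chlorine expected to pull density away. Such a matched pair should give a barrier below that of an unactivated cycloaddition. For the reaction energy, the forecaster argued that two pi bonds are traded for two sigma bonds. Giving up the carbonyl pi bond was expected to cost more than giving up an alkene pi bond, and the forecaster thought that this would temper the energy release.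

I need a convention before any energy: energies are given in electronic energy at ωB97M-V/def2-TZVP//B3LYP-D3(BJ)/def2-SVP in the gas phase, unless something else is named, and a barrier is counted from the separated molecules. For the saddle point I get a 10.1 kcal/mol barrier in electronic energy above the separated molecules at ωB97M-V/def2-TZVP//B3LYP-D3(BJ)/def2-SVP in the gas phase. On the height of the climb, the blind forecast of 11.0 kcal/mol for the barrier in electronic energy above the separated molecules at ωB97M-V/def2-TZVP//B3LYP-D3(BJ)/def2-SVP in the gas phase was 0.9 kcal/mol too high, which counts as a hit. The blind forecast of -26.0 kcal/mol for the reaction energy in electronic energy between the separate, relaxed molecules of the two sides at ωB97M-V/def2-TZVP//B3LYP-D3(BJ)/def2-SVP in the gas phase was 13.5 kcal/mol too high.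

Next, the kind of energy. Zero-point energy is the vibrational energy that a molecule keeps even in its lowest state. Including it yields a 12.1 kcal/mol barrier in electronic energy with zero-point energy above the separated molecules at ωB97M-V/def2-TZVP//B3LYP-D3(BJ)/def2-SVP in the gas phase. The thermal step leads to an 11.5 kcal/mol barrier in enthalpy above the separated molecules at ωB97M-V/def2-TZVP//B3LYP-D3(BJ)/def2-SVP in the gas phase. Then comes a 25.7 kcal/mol barrier in free energy (harmonic, 1 atm) above the separated molecules at ωB97M-V/def2-TZVP//B3LYP-D3(BJ)/def2-SVP in the gas phase. Treating the low modes differently, I find a 25.9 kcal/mol barrier in free energy (low modes after Grimme, 1 atm) above the separated molecules at ωB97M-V/def2-TZVP//B3LYP-D3(BJ)/def2-SVP in the gas phase. I change the standard state and arrive at a 24.0 kcal/mol barrier in free energy (low modes after Grimme, 1 M) above the separated molecules at ωB97M-V/def2-TZVP//B3LYP-D3(BJ)/def2-SVP in the gas phase.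

Last, the level of theory, same geometries throughout: on the geometries optimised at B3LYP-D3(BJ)/def2-SVP, the saddle point's and those of the minima on both sides, the barrier in electronic energy above the separated molecules in the gas phase comes to 1.8 kcal/mol at B3LYP-D3(BJ)/def2-SVP, 8.8 kcal/mol at B3LYP/6-31G(d), 4.7 kcal/mol at M06-2X/6-31G(d), 9.2 kcal/mol at ωB97X-D/def2-TZVP and 10.1 kcal/mol at ωB97M-V/def2-TZVP.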